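The account begins at the reactant end of the path, before any bond has started to change. The step as a whole is written `C[BH-:8](C)[O+:9]=[CH:7]Cc1ccc(F)cc1>>C[B:8](C)[O:9][CH2:7]Cc1ccc(F)cc1`. The step drawn here, read from left to right, is a hydride shift from boron to carbon in the Lewis adduct of a borane and a carbonyl compound.

The molecule at this end is a single species, `C[BH-:8](C)[O+:9]=[CH:7]Cc1ccc(F)cc1`, in which boron and oxygen are already joined. B8 carries two methyl groups and H8, and its fourth bond goes to O9. With these four bonds it is drawn with a formal negative charge. O9 is drawn with a formal positive charge; it has a single bond to B8 and a double bond to C7. C7 bears one hydrogen of its own, which carries no label, and a methylene group. That methylene group links C7 to a six-membered benzene ring, and the ring carries a fluorine atom on the carbon opposite the point of attachment. The groups at the reacting atoms are therefore these: two methyl groups on B8, and on C7 the unnamed hydrogen and the fluorobenzyl group.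

The other end of the path is again one molecule, `C[B:8](C)[O:9][CH2:7]Cc1ccc(F)cc1`. Nothing has been lost or gained between the two structures, and H8 is the one atom that has changed its partner. The H8-C7 bond forms and the B8-H8 bond breaks, which carries H8 from boron to carbon. C7-O9 drops to a single bond. In the product C7 has four single bonds: to O9, to the former H8, to its own hydrogen and to the methylene group. Boron and oxygen remain joined in the product, and neither is drawn with a charge there. Boron now has three substituents, the two methyl groups and O9. The two methyl groups, the methylene group, the benzene ring and the fluorine atom are drawn alike on both sides of the arrow.

How far a bond has come means the share that it has made of its change in Wiberg bond order between the path's two ends; energies are electronic, at B3LYP-D3(BJ)/def2-SVP, in the gas phase, counted from the minimum at the reactant end of the path. This step's barrier is 10.9 kcal/mol and its reaction energy -48.5 kcal/mol. At the saddle point H8-C7 measures 1.93 Å (bond order 0.10) and B8-H8 measures 1.25 Å (bond order 0.80). At the saddle point the two forming and breaking bonds have come 13% of their way on the mean; its class, 85 steps computed alike, has a median of 10%, with eight of ten from 4% to 14%: this step lies at the upper edge of that span, within a point of its end. Cut in two at their median reaction energy, -37.5 kcal/mol, these steps part so: the more downhill half has its saddle points at a median of 12%, the other half at 10%: 2 points apart, the more downhill half the further along, but step by step the tie is weak (a correlation of -0.16 between reaction energy and progress; short of -0.50): in this class the two halves do not part clearly; this step is of the more downhill half. Three classes computed alike, in the order of their median reaction energies, each with that median and with the median of how far the bonds have come at its saddle points: this step's own class, 85 steps: -37.5 kcal/mol, 10%; 174 steps of the kind a 6 pi electrocyclic ring closure: -22.7 kcal/mol, 40%; 383 steps of the kind an azide-tetrazole ring closure: +0.9 kcal/mol, 36%. A next step of this step's class has 6 points to allow for around the class's median: eight of ten or more of its steps keep within that. At the more reliable ωB97M-V/def2-TZVP the median reaction energy for the azide-tetrazole ring closure would be about -5 kcal/mol in place of +0.9 kcal/mol, so over half of the steps counted for it are downhill, not uphill.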